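How high is the barrier of this step, and from where do I count it?

Start with the drawing: `N#Cc1cccc([C:3]#[N+:7][O-:8])c1.FC(F)(F)[C:5]#[CH:4]>>N#Cc1cccc(-[c:3]2[n:7][o:8][cH:4][c:5]2C(F)(F)F)c1`. On the left, C3 carries the aryl ring, and the cyano group stands meta to it on that ring. C3 is joined through N7 to O8. In the other molecule the trifluoromethyl group sits on C5, and C4 carries a hydrogen. Two new bonds form, C3-C5 and O8-C4. The product holds a ring of five atoms: C3, N7, O8, C4 and C5.

As drawn, from left to right, this step is a 1,3-dipolar cycloaddition of a nitrile oxide to an alkyne.

The forecaster reasoned that two pi bonds would be traded for two sigma bonds. It expected a strongly downhill reaction, with the new ring adding to the gain. The forecaster reasoned that bending the linear nitrile oxide and the alkyne would dominate the barrier. The forecaster judged the electron-poor alkyne and the electron-poor dipole a mildly mismatched pair. It expected a small extra cost from placing C3 next to the carbon with the trifluoromethyl group.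

Now fix the frame for the energies: unless something else is named, barriers are counted from the separated molecules and given in electronic energy, in the gas phase, at ωB97M-V/def2-TZVP//B3LYP-D3(BJ)/def2-SVP. The calculation gives a barrier of 11.6 kcal/mol at ωB97M-V/def2-TZVP//B3LYP-D3(BJ)/def2-SVP in the gas phase, in electronic energy, above the separated molecules. The blind forecast of 12.0 kcal/mol for the barrier in electronic energy above the separated molecules at ωB97M-V/def2-TZVP//B3LYP-D3(BJ)/def2-SVP in the gas phase came out 0.4 kcal/mol too high, which counts as a hit.

The other starting point is the minimum at the reactant end of the path, where the two partners sit together. The same saddle point then stands at a barrier of 17.2 kcal/mol at ωB97M-V/def2-TZVP//B3LYP-D3(BJ)/def2-SVP in the gas phase, in electronic energy, above the complex of the two partners. The two zeros can also be compared on the geometry's own method. Counted from the complex of the two partners the barrier in electronic energy at B3LYP-D3(BJ)/def2-SVP in the gas phase is 7.7 kcal/mol higher than counted from the separated molecules. Keep basis-set superposition in mind: with a double-zeta basis, partners that sit close use each other's basis functions, so the complex and the saddle point both come out a few kcal/mol too low relative to the separated molecules.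

Next question: what does the method do to the number? Keeping the structures of the saddle point and of the minima on both sides as B3LYP-D3(BJ)/def2-SVP gave them, the barrier in electronic energy above the separated molecules in the gas phase is 7.1 kcal/mol at B3LYP-D3(BJ)/def2-SVP, 11.0 kcal/mol at B3LYP-D3(BJ)/def2-TZVP, 12.8 kcal/mol at M06-2X/6-311+G(d,p), 12.6 kcal/mol at ωB97X-D/6-311+G(d,p) and 11.6 kcal/mol at ωB97M-V/def2-TZVP. Take the first value in that series as the reference. From B3LYP-D3(BJ)/def2-SVP to B3LYP-D3(BJ)/def2-TZVP//B3LYP-D3(BJ)/def2-SVP the barrier, counted from the separated molecules, rises by 3.9 kcal/mol; both barriers are in electronic energy in the gas phase. Next, from B3LYP-D3(BJ)/def2-SVP to M06-2X/6-311+G(d,p)//B3LYP-D3(BJ)/def2-SVP the barrier, counted from the separated molecules, rises by 5.7 kcal/mol; both barriers are in electronic energy in the gas phase. Likewise, from B3LYP-D3(BJ)/def2-SVP to ωB97X-D/6-311+G(d,p)//B3LYP-D3(BJ)/def2-SVP the barrier, counted from the separated molecules, rises by 5.5 kcal/mol; both barriers are in electronic energy in the gas phase.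

Last comes the medium. At B3LYP-D3(BJ)/def2-SVP, in electronic energy, a conductor-like polarizable continuum model of acetonitrile in place of the gas phase raises the barrier, counted from the separated molecules, by 2.4 kcal/mol, and at B3LYP-D3(BJ)/def2-SVP, in electronic energy, the SMD (solvation model based on density) continuum model of acetonitrile in place of the gas phase raises the barrier, counted from the separated molecules, by 2.2 kcal/mol. At B3LYP-D3(BJ)/def2-SVP, in electronic energy, a conductor-like polarizable continuum model of toluene in place of the gas phase raises the barrier, counted from the separated molecules, by 1.3 kcal/mol, and at B3LYP-D3(BJ)/def2-SVP, in electronic energy, the SMD (solvation model based on density) continuum model of toluene in place of the gas phase raises the barrier, counted from the separated molecules, by 1.8 kcal/mol.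

Now to where the step leads. The path shows a -78.8 kcal/mol reaction energy at B3LYP-D3(BJ)/def2-SVP in the gas phase, in electronic energy, between the minima at the two ends of the path. Its ends also give a -83.9 kcal/mol reaction energy at ωB97M-V/def2-TZVP//B3LYP-D3(BJ)/def2-SVP in the gas phase, in electronic energy, between the minima at the two ends of the path. The two sides show a -89.5 kcal/mol reaction energy at ωB97M-V/def2-TZVP//B3LYP-D3(BJ)/def2-SVP in the gas phase, in electronic energy, between the separate, relaxed molecules of the two sides. The blind forecast of -65.0 kcal/mol for the reaction energy in electronic energy between the separate, relaxed molecules of the two sides at ωB97M-V/def2-TZVP//B3LYP-D3(BJ)/def2-SVP in the gas phase came out 24.5 kcal/mol too high.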